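Bonds to make and break, read off the drawn reaction `[BH3-:5][NH3+:3].N#Cc1cccc(C[CH:4]=[O:1])c1>>[BH2:5][NH2:3].N#Cc1cccc(C[CH2:4][OH:1])c1`: H3-O1 and H5-C4 form, H3-N3 and B5-H5 break, and C4-O1 drops to a single bond. That's two bonds forming and two breaking, spread over six named atoms.

The step drawn here, read from left to right, is a transfer of two hydrogens from an amine borane to a carbonyl group.

Start with the left-hand partner, the amine borane. B5 and N3 are joined by a single bond. B5 is drawn with a formal negative charge and three hydrogens, H5 among them. N3 is drawn with a formal positive charge and three hydrogens, H3 among them. Nothing but hydrogens sits on either atom beyond their link to each other, and neither carries a carbon group.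

The other partner is an aldehyde. C4 is the carbonyl carbon, double-bonded to O1, and it carries one hydrogen of its own and a methylene group. O1 has no neighbour except C4. The methylene group links C4 to a benzene ring, and that ring carries a cyano group meta to the methylene. No bond of the ring, the methylene group or the cyano group is on the list of changes.

Now trace the two moving hydrogens. H5 leaves B5 and ends up on C4. H3 leaves N3 and ends up on O1. Both transfers belong to the same step.

Count neighbours to check this. C4 goes from three neighbours to four: O1, the methylene group, its own hydrogen and H5. O1 goes from one neighbour to two, and the product is an alcohol with the cyano-bearing ring unchanged. B5 and N3 each go from four neighbours to three. They stay joined, each keeps two hydrogens, and the drawn formal charges are gone, so both products are neutral as drawn. B5-N3 is drawn single on both sides, so the drawing alone tells nothing about that bond.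

Energies are electronic, at B3LYP-D3(BJ)/def2-SVP in the gas phase, counted from the complex of the two partners; how far a bond has come means the share made of its change in Wiberg bond order between the path's two ends.

8.4 kcal/mol up to the saddle point, -18.7 kcal/mol from end to end of the path.

At the saddle point H3-O1 measures 1.38 Å (bond order 0.28), H5-C4 measures 1.38 Å (bond order 0.43), H3-N3 measures 1.14 Å (bond order 0.61) and B5-H5 measures 1.38 Å (bond order 0.51).

At the saddle point the four forming and breaking bonds have come 38% of their way on the mean; its class, 97 steps computed alike, has a median of 38%, with eight of ten from 35% to 41%: this step lies inside that span.

Cut in two at their median reaction energy, -15.3 kcal/mol, these steps stand so: the more downhill half has its saddle points at a median of 38%, the other half at 39%: within a point of each other: in this class the two halves do not part; this step is of the more downhill half.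

Its class beside two others computed alike, in the order of their median reaction energies; each gives that median and the median of how far the bonds have come at the saddle points: a loss of carbon dioxide from a dioxazolone to an isocyanate (the Lossen type), 65 steps: -46.0 kcal/mol, 45%; this step's class, 97 steps: -15.3 kcal/mol, 38%; a 1,5-electrocyclisation of a vinyldiazo compound to a 3H-pyrazole, 58 steps: -2.4 kcal/mol, 41%.

On a next step of this step's class allow for 3 points to either side of the class's median: eight of ten or more of its steps lie within that. At the more reliable ωB97M-V/def2-TZVP the median reaction energy for the 1,5-electrocyclisation of a vinyldiazo compound to a 3H-pyrazole would be about -9 kcal/mol in place of -2.4 kcal/mol.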